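`COc1cccc([S@H+:6][SiH2-:1])c1`

One bond has to be made, Si1-H6, and one has to be broken, S6-H6, in this reaction: `COc1cccc([S@H+:6][SiH2-:1])c1>>COc1cccc([S:6][SiH3:1])c1`. The step drawn here, read from left to right, is a shift of a hydrogen from sulfur to silicon in the Lewis adduct of a silylene with a single thiol molecule, the second half of the insertion into the S-H bond, computed in the gas phase. On the left stands the adduct, built on a benzene ring with two substituents in a meta relationship: a methoxy group on one ring carbon and S6 on another, with one ring carbon between them. Anyone drawing the arrows on this scheme will see a pair of formal charges on neighbouring atoms, plus on S6 and minus on Si1, joined by a single line. S6 has three partners in this drawing: the ring carbon, Si1 and H6. It is also marked as a stereocentre. Si1 has three partners as well: S6 and two hydrogens. On the right stands a neutral molecule, an aryl silyl sulfide, with the formal charges gone from both atoms. S6 now has two partners, the ring carbon and Si1, and the stereo mark is gone from it. Si1 now has four partners: S6, its two original hydrogens and the former H6. That makes three hydrogens on silicon, with H6 as one of them. All energies are electronic energies in the gas phase; one set of geometries, optimised at B3LYP-D3(BJ)/def2-SVP, serves both levels; each reaction energy is taken between the reactant and the product, each at its lowest located minimum. This step's reaction energy is -45.4 kcal/mol at B3LYP-D3(BJ)/def2-SVP and -47.0 kcal/mol at ωB97M-V/def2-TZVP: the reaction energy shifts by -1.6 kcal/mol. In this class, with 141 steps counted, the shift has its median at -1.7 kcal/mol; -2.5 kcal/mol to -0.9 kcal/mol holds eight of ten; among those counted, this step lies inside that span. On a further step of the class, the estimate of the reaction energy at ωB97M-V/def2-TZVP is the value at B3LYP-D3(BJ)/def2-SVP less 1.7 kcal/mol, with a margin of 0.8 kcal/mol, as far as that span reaches from the median; the margin tells how well the one level can stand in for the other in this class, not how accurate either is. Applied to this step, the rule turns -45.4 kcal/mol into -47.1 kcal/mol (less 1.7 kcal/mol); the calculation at ωB97M-V/def2-TZVP has -47.0 kcal/mol, 0.1 kcal/mol away, inside the margin; taken over unchanged, the value at B3LYP-D3(BJ)/def2-SVP would lie 1.6 kcal/mol from the one at ωB97M-V/def2-TZVP.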